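Let us put the step on the board: `FC(F)(F)[C:5]([CH:4]=[CH2:9])=[CH2:2].C/[CH:3]=[CH:7]/C=O>>C[C@@H:3]1[CH2:2][C:5](C(F)(F)F)=[CH:4][CH2:9][C@H:7]1C=O`. We read the groups first. C5 carries the trifluoromethyl group and is bonded to the methylene end C2 and to C4, and C4 is bonded to the methylene end C9. On the other partner, C3 carries a methyl group and C7 carries the formyl group.

The step drawn here, read from left to right, is a Diels-Alder reaction.

Two bonds form, C2-C3 and C9-C7. C4-C5 rises to a double bond, while C9-C4, C5-C2 and C7-C3 each drop to a single bond. The drawn product holds a six-membered ring. The transition state is endo, with the formyl group s-cis to the reacting C7-C3 double bond.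

What height do we give the barrier from these structures alone? The forecaster reasoned that the trifluoromethyl group leaves the diene electron-poor. It reasoned that the aldehyde does the same to the other partner. Two such partners would make a weak match. The methyl group on C3 should make the alkene slightly less reactive. The forecaster concluded that the barrier should sit above that of a simple diene with an activated alkene. For the reaction energy, the forecaster reasoned that two pi bonds become two sigma bonds as the ring forms. It expected a strongly downhill balance. It judged that lost conjugation and the trifluoromethyl group on the ring alkene should cost something against that.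

Now we turn to energies, and unless the sentence names something else, read every energy as electronic energy at ωB97M-V/def2-TZVP on geometries from B3LYP-D3(BJ)/def2-SVP in the gas phase and every barrier as measured from the separated molecules. For this saddle point the calculation gives a 17.8 kcal/mol barrier above the separated molecules, in electronic energy at ωB97M-V/def2-TZVP//B3LYP-D3(BJ)/def2-SVP in the gas phase.

The blind forecast of 24.5 kcal/mol for the barrier in electronic energy above the separated molecules at ωB97M-V/def2-TZVP//B3LYP-D3(BJ)/def2-SVP in the gas phase came out 6.7 kcal/mol too high.

Next we go through the kinds of energy. Zero-point energy is the vibrational energy that every molecule keeps even at absolute zero. Counting that term, we write down a 19.7 kcal/mol barrier above the separated molecules, in electronic energy with zero-point energy at ωB97M-V/def2-TZVP//B3LYP-D3(BJ)/def2-SVP in the gas phase. Next on the board comes an 18.8 kcal/mol barrier above the separated molecules, in enthalpy at ωB97M-V/def2-TZVP//B3LYP-D3(BJ)/def2-SVP in the gas phase. Moving on to free energy, we have a 33.0 kcal/mol barrier above the separated molecules, in free energy (harmonic, 1 atm) at ωB97M-V/def2-TZVP//B3LYP-D3(BJ)/def2-SVP in the gas phase. The treatment of the low modes brings a 33.7 kcal/mol barrier above the separated molecules, in free energy (low modes after Grimme, 1 atm) at ωB97M-V/def2-TZVP//B3LYP-D3(BJ)/def2-SVP in the gas phase. For the standard state we set side by side a 31.2 kcal/mol barrier above the separated molecules, in free energy (harmonic, 1 M) at ωB97M-V/def2-TZVP//B3LYP-D3(BJ)/def2-SVP in the gas phase and a 31.8 kcal/mol barrier above the separated molecules, in free energy (low modes after Grimme, 1 M) at ωB97M-V/def2-TZVP//B3LYP-D3(BJ)/def2-SVP in the gas phase.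

Where does the step lead? The path has a reaction energy of -38.3 kcal/mol between the minima at the two ends of the path, in electronic energy at B3LYP-D3(BJ)/def2-SVP in the gas phase. It also has a reaction energy of -41.4 kcal/mol between the minima at the two ends of the path, in electronic energy at ωB97M-V/def2-TZVP//B3LYP-D3(BJ)/def2-SVP in the gas phase. The two sides show a reaction energy of -45.3 kcal/mol between the separate, relaxed molecules of the two sides, in electronic energy at ωB97M-V/def2-TZVP//B3LYP-D3(BJ)/def2-SVP in the gas phase.

The blind forecast of -37.0 kcal/mol for the reaction energy in electronic energy between the separate, relaxed molecules of the two sides at ωB97M-V/def2-TZVP//B3LYP-D3(BJ)/def2-SVP in the gas phase came out 8.3 kcal/mol too high.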